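The ring of atoms in which the bonds change has six members at the saddle point of the step `C#[C:6][C:5]1(C)[O:3][CH:1]1[N:4]=[CH2:9]>>C#[C:6][CH2:9]/[N:4]=[CH:1]\[C:5](C)=[O:3]`, running from C1 through O3, C5, C6 and C9 to N4 and back to C1. The structures as drawn show what has to happen. The reactant holds a three-membered ring of C1, O3 and C5. C5 carries a methyl group and, through C6, the ethynyl group; C1 carries N4, which is double-bonded to the methylene carbon C9. In the product the three-membered ring is gone, the chain is open, and the ethynyl group stands on C9. The skeleton changes at three bonds: C9-C6 forms, C5-C6 breaks and C1-O3 breaks. The other three bonds of the ring change their order: C5-O3 rises to a double bond, C1-N4 rises to a double bond and C9-N4 drops to a single bond.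

The saddle point and the minima on both sides were optimised at B3LYP-D3(BJ)/def2-SVP, and every other level discussed here is a single point on those geometries. Three questions stay open. How high is the barrier of this rearrangement? What is the reaction energy between its two ends? And how far do these numbers differ from level to level? Barriers are counted from the minimum at the reactant end of the path; unless something else is named they are given in electronic energy, in the gas phase, at B3LYP-D3(BJ)/def2-SVP.

The saddle point of the rearrangement carries a 42.3 kcal/mol barrier in electronic energy above the minimum at the reactant end of the path at B3LYP-D3(BJ)/def2-SVP in the gas phase. The step as a whole comes with a reaction energy of -16.6 kcal/mol in electronic energy between the minima at the two ends of the path at B3LYP-D3(BJ)/def2-SVP in the gas phase.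

The comparison that comes next is confined to this one saddle point, and it leaves open which level is right. Three further levels are available. The single points begin with the one whose basis set is that of the geometries, where the calculation arrives at a 43.7 kcal/mol barrier in electronic energy above the minimum at the reactant end of the path at B3LYP/def2-SVP//B3LYP-D3(BJ)/def2-SVP in the gas phase. The same single points yield a reaction energy of -16.7 kcal/mol in electronic energy between the minima at the two ends of the path at B3LYP/def2-SVP//B3LYP-D3(BJ)/def2-SVP in the gas phase. Going from B3LYP-D3(BJ)/def2-SVP to B3LYP/def2-SVP//B3LYP-D3(BJ)/def2-SVP, in electronic energy in the gas phase, raises the barrier, counted from the minimum at the reactant end of the path, by 1.4 kcal/mol.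

The remaining two levels have a basis set in common and differ in their functional. What does M06-2X/def2-TZVP give for the same structures? The saddle point now stands at a 52.8 kcal/mol barrier in electronic energy above the minimum at the reactant end of the path at M06-2X/def2-TZVP//B3LYP-D3(BJ)/def2-SVP in the gas phase. For the two ends of the path, this level's single points yield a reaction energy of -11.7 kcal/mol in electronic energy between the minima at the two ends of the path at M06-2X/def2-TZVP//B3LYP-D3(BJ)/def2-SVP in the gas phase. Going from B3LYP-D3(BJ)/def2-SVP to M06-2X/def2-TZVP//B3LYP-D3(BJ)/def2-SVP, in electronic energy in the gas phase, raises the barrier, counted from the minimum at the reactant end of the path, by 10.5 kcal/mol.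

The final single point on the saddle point comes to a 49.7 kcal/mol barrier in electronic energy above the minimum at the reactant end of the path at ωB97M-V/def2-TZVP//B3LYP-D3(BJ)/def2-SVP in the gas phase. The corresponding figure for the whole step is a reaction energy of -13.8 kcal/mol in electronic energy between the minima at the two ends of the path at ωB97M-V/def2-TZVP//B3LYP-D3(BJ)/def2-SVP in the gas phase. Going from B3LYP-D3(BJ)/def2-SVP to ωB97M-V/def2-TZVP//B3LYP-D3(BJ)/def2-SVP, in electronic energy in the gas phase, raises the barrier, counted from the minimum at the reactant end of the path, by 7.4 kcal/mol.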